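What barriers do the four ring-forming paths open to `C=C/C=C/C` and `[O:8]=[CH:3]Cc1cccc(Cl)c1` show, and which quantities at the transition state and in the products go with them?

Whichever way the two molecules meet, two bonds form, one to C3 and one to O8. In the diene `C/[CH:5]=[CH:6]/[CH:2]=[CH2:9]` the two ends are C9, a bare methylene end, and C5, which carries the methyl group. In the aldehyde `Clc1cccc(C[CH:3]=[O:8])c1` the reacting unit is the carbonyl group C3-O8, and C3 carries the chlorobenzyl group. Whatever the pairing, C3-O8 drops to a single bond, C9-C2 and C6-C5 each drop to a single bond, and C2-C6 gains double-bond character.

The fork lies in which end of the diene meets which atom of the carbonyl group. In the meta pairing, drawn as `C/[CH:5]=[CH:6]/[CH:2]=[CH2:9].Clc1cccc(C[CH:3]=[O:8])c1>>C[C@@H:5]1[CH:6]=[CH:2][CH2:9][C@H:3](Cc2cccc(Cl)c2)[O:8]1`, C9-C3 and C5-O8 form. The six-membered ring then has O8 between the two carbons that carry the methyl and chlorobenzyl groups. In the ortho pairing, drawn as `C/[CH:5]=[CH:6]/[CH:2]=[CH2:9].Clc1cccc(C[CH:3]=[O:8])c1>>C[C@@H:5]1[CH:6]=[CH:2][CH2:9][O:8][C@@H:3]1Cc1cccc(Cl)c1`, C5-C3 and C9-O8 form. The carbons with the two groups are now neighbours, and O8 sits next to the methylene carbon C9.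

Each pairing goes by two names, endo and exo, with the same bonds and opposite drawn configurations at C3. The meta pairing gives `C[C@@H]1C=CC[C@H](Cc2cccc(Cl)c2)O1` by the endo meta path and `C[C@@H]1C=CC[C@@H](Cc2cccc(Cl)c2)O1` by the exo meta path. The ortho pairing gives `C[C@@H]1C=CCO[C@@H]1Cc1cccc(Cl)c1` by the endo ortho path and `C[C@@H]1C=CCO[C@H]1Cc1cccc(Cl)c1` by the exo ortho path. On all four paths the reacting atoms form a ring of six atoms at the transition state. Three questions are open. How far has each new bond come at each transition state? Which pairing has the smaller barrier? Within a pairing, what separates endo from exo?

For the state of the bonds, the charges are IAO charges and the bond orders are of Wiberg's kind, in the IAO basis, at B3LYP-D3(BJ)/def2-SVP. In the optimised structure of the endo meta path, C9-C3 stands at 51% of its change in bond order at the transition state of the endo meta path, and C5-O8 stands at 30% of its change in bond order. The exo meta path makes the same two bonds: C9-C3 stands at 48% of its change in bond order at the transition state of the exo meta path, and C5-O8 stands at 33% of its change in bond order. The endo ortho path makes the other two: C5-C3 stands at 48% of its change in bond order at the transition state of the endo ortho path, and C9-O8 stands at 38% of its change in bond order. The exo ortho path makes that pair as well: C5-C3 stands at 46% of its change in bond order at the transition state of the exo ortho path, and C9-O8 stands at 39% of its change in bond order.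

Now the barriers, all four from one common zero. For these, unless something else is named, an energy here is an electronic energy at ωB97M-V/def2-TZVP on geometries from B3LYP-D3(BJ)/def2-SVP in the gas phase and a barrier is counted from the separated molecules. Set side by side in the calculation, in rising order of the barrier in electronic energy above the separated molecules at ωB97M-V/def2-TZVP//B3LYP-D3(BJ)/def2-SVP in the gas phase: the endo meta path, 19.9 kcal/mol; the exo meta path, 21.0 kcal/mol; the endo ortho path, 24.3 kcal/mol; the exo ortho path, 26.0 kcal/mol. Within the meta pairing, the endo meta path is favoured over the exo meta path, of the paths computed, and the barrier in electronic energy above the separated molecules at ωB97M-V/def2-TZVP//B3LYP-D3(BJ)/def2-SVP in the gas phase of the endo meta path lies 1.1 kcal/mol below that of the exo meta path. Between the two endo paths, the barrier in electronic energy above the separated molecules at ωB97M-V/def2-TZVP//B3LYP-D3(BJ)/def2-SVP in the gas phase of the endo ortho path lies 4.4 kcal/mol above that of the endo meta path. Across the series the calculation finds a range of 6.1 kcal/mol between the lowest and the highest value of the barrier in electronic energy above the separated molecules at ωB97M-V/def2-TZVP//B3LYP-D3(BJ)/def2-SVP in the gas phase in the series.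

Where along its path does each transition state stand? The transition state is central in all four paths. Which of the two new bonds has come further on the endo meta path? At the transition state of the endo meta path, C5-O8 is less advanced than C9-C3.

What charges do the two diene ends carry at the transition states? The endo meta path has C9 with a charge of -0.29 e at the transition state of the endo meta path and C5 with a charge of 0.03 e. The exo meta path has C9 with a charge of -0.30 e at the transition state of the exo meta path and C5 with a charge of 0.04 e. The endo ortho path has C5 with a charge of -0.13 e at the transition state of the endo ortho path and C9 with a charge of -0.12 e. The exo ortho path has C5 with a charge of -0.14 e at the transition state of the exo ortho path and C9 with a charge of -0.12 e.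

The carbonyl oxygen comes next. The two meta paths show O8 with a charge of -0.49 e at the transition state of the endo meta path and O8 with a charge of -0.47 e at the transition state of the exo meta path. The two ortho paths show O8 with a charge of -0.45 e at the transition state of the endo ortho path and O8 with a charge of -0.44 e at the transition state of the exo ortho path. Does the charge on O8 go along with the barrier here?

Among the four paths, in every pair that differs in both, the lower barrier in electronic energy above the separated molecules at ωB97M-V/def2-TZVP//B3LYP-D3(BJ)/def2-SVP in the gas phase goes with the more negative charge on O8 at the transition state; in three further pairs the barrier differs though that charge does not.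

Now the reaction energies. For the four rings drawn above, in rising order of the reaction energy in electronic energy between the separate, relaxed molecules of the two sides at ωB97M-V/def2-TZVP//B3LYP-D3(BJ)/def2-SVP in the gas phase: the endo meta path, -30.1 kcal/mol, and the exo meta path, -29.2 kcal/mol, about the same; the exo ortho path, -27.2 kcal/mol, and the endo ortho path, -26.9 kcal/mol, about the same. Does the reaction energy go along with the barrier here?

Among the four paths, in every pair that differs in both, the lower barrier in electronic energy above the separated molecules at ωB97M-V/def2-TZVP//B3LYP-D3(BJ)/def2-SVP in the gas phase goes with the lower reaction energy between the separate, relaxed molecules of the two sides; in two further pairs the barrier differs though the reaction energy does not.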